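How high is the barrier of this step, and what exactly is that number counted from?

Start with the drawing: `C/[N+:5]([O-:6])=[CH:4]/C1CC1.C/[CH:1]=[CH:8]\CC#N>>C[N:5]1[O:6][C@@H:1](C)[C@@H:8](CC#N)[C@@H:4]1C1CC1`. C4 carries the cyclopropyl group and a double bond to N5, and N5 carries a methyl group and O6. C1 carries a methyl group, C8 carries the cyanomethyl chain, and a double bond joins C1 to C8. The cyano group stands one carbon away from C8. C4-C8 forms and O6-C1 forms, while C4-N5 and C8-C1 each drop to a single bond. The drawn product holds a five-membered ring.

The step drawn here, read from left to right, is a 1,3-dipolar cycloaddition of a nitrone to an alkene.

From these structures the forecaster reasoned that neither partner was electronically activated. It thought the cyano group too distant to offer orbital activation. It expected the cost of distorting both pieces toward the ring geometry to govern the barrier. Two substituted alkene carbons should raise that barrier somewhat. The forecaster reasoned that two new single bonds would replace the pi bonds of the alkene and the nitrone. The forecaster expected the adduct to be strongly favoured in electronic energy.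

Fix the convention before any number: unless the sentence names something else, read every energy as electronic energy at ωB97M-V/def2-TZVP on geometries from B3LYP-D3(BJ)/def2-SVP in the gas phase and every barrier as measured from the separated molecules. The transition state computed for this step is the endo one. The calculation finds a 13.0 kcal/mol barrier at ωB97M-V/def2-TZVP//B3LYP-D3(BJ)/def2-SVP in the gas phase, in electronic energy, above the separated molecules. The blind forecast of 16.0 kcal/mol for the barrier in electronic energy above the separated molecules at ωB97M-V/def2-TZVP//B3LYP-D3(BJ)/def2-SVP in the gas phase lies 3.0 kcal/mol over the calculated value.

Now the starting point of the count. The two partners can also sit together at the reactant end of the path, and that minimum is a second zero. The same saddle point carries a 22.4 kcal/mol barrier at ωB97M-V/def2-TZVP//B3LYP-D3(BJ)/def2-SVP in the gas phase, in electronic energy, above the complex of the two partners. Counted from the complex of the two partners the barrier in electronic energy at B3LYP-D3(BJ)/def2-SVP in the gas phase is 11.9 kcal/mol higher than counted from the separated molecules. The depth of the complex is no sharp number here: in a double-zeta basis close partners borrow each other's basis functions, and that lowers both the complex and the transition state by a few kcal/mol against the separated molecules.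

Now hold the geometries fixed and change the level. With the saddle point and the minima on both sides kept as optimised at B3LYP-D3(BJ)/def2-SVP, the barrier in electronic energy above the separated molecules in the gas phase comes to 7.8 kcal/mol at B3LYP-D3(BJ)/def2-SVP, 14.6 kcal/mol at M06-2X/def2-TZVP, 13.2 kcal/mol at ωB97X-D/6-311+G(d,p), 15.3 kcal/mol at ωB97X-D/def2-TZVP and 13.0 kcal/mol at ωB97M-V/def2-TZVP. Each shift can be read singly. Take one method: from B3LYP-D3(BJ)/def2-SVP to M06-2X/def2-TZVP//B3LYP-D3(BJ)/def2-SVP the barrier, counted from the separated molecules, rises by 6.8 kcal/mol; both barriers are in electronic energy in the gas phase. Then a second: from B3LYP-D3(BJ)/def2-SVP to ωB97X-D/6-311+G(d,p)//B3LYP-D3(BJ)/def2-SVP the barrier, counted from the separated molecules, rises by 5.4 kcal/mol; both barriers are in electronic energy in the gas phase. A third completes the set: from B3LYP-D3(BJ)/def2-SVP to ωB97X-D/def2-TZVP//B3LYP-D3(BJ)/def2-SVP the barrier, counted from the separated molecules, rises by 7.5 kcal/mol; both barriers are in electronic energy in the gas phase.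

Last comes the medium. One solvent appears under two continuum models: at B3LYP-D3(BJ)/def2-SVP, in electronic energy, a conductor-like polarizable continuum model of acetonitrile in place of the gas phase raises the barrier, counted from the separated molecules, by 4.9 kcal/mol; at B3LYP-D3(BJ)/def2-SVP, in electronic energy, the SMD (solvation model based on density) continuum model of acetonitrile in place of the gas phase raises the barrier, counted from the separated molecules, by 4.8 kcal/mol. A second solvent gets the same treatment: at B3LYP-D3(BJ)/def2-SVP, in electronic energy, a conductor-like polarizable continuum model of toluene in place of the gas phase raises the barrier, counted from the separated molecules, by 2.6 kcal/mol; at B3LYP-D3(BJ)/def2-SVP, in electronic energy, the SMD (solvation model based on density) continuum model of toluene in place of the gas phase raises the barrier, counted from the separated molecules, by 3.5 kcal/mol.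

That leaves where the step leads. The step shows a -22.0 kcal/mol reaction energy at ωB97M-V/def2-TZVP//B3LYP-D3(BJ)/def2-SVP in the gas phase, in electronic energy, between the minima at the two ends of the path. It also shows a -15.5 kcal/mol reaction energy at B3LYP-D3(BJ)/def2-SVP in the gas phase, in electronic energy, between the minima at the two ends of the path. The calculation gives a -36.8 kcal/mol reaction energy at ωB97M-V/def2-TZVP//B3LYP-D3(BJ)/def2-SVP in the gas phase, in electronic energy, between the separate, relaxed molecules of the two sides. The blind forecast of -22.0 kcal/mol for the reaction energy in electronic energy between the separate, relaxed molecules of the two sides at ωB97M-V/def2-TZVP//B3LYP-D3(BJ)/def2-SVP in the gas phase lies 14.8 kcal/mol over the calculated value.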